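Student: How high is the barrier of this step, and how far does the number differ from one level of theory to the next?

Tutor: Start with the bonds. In `C[C:8](C)=[N+:9]=[N-:7].C[C:6]#[C:5]c1ccccn1>>C[C:8]1(C)[N:9]=[N:7][C:5](c2ccccn2)=[C:6]1C`, C8-C6 and N7-C5 are the two that form, and none breaks outright. C8 carries two methyl groups and is joined to N9, while N7 is the terminal nitrogen. C5 carries the pyridine ring and C6 carries a methyl group. C8-N9 drops to a single bond, and C6-C5, a triple bond in the alkyne, ends up as a double bond. At the saddle point the reacting atoms C8, N9, N7, C5 and C6 form a ring of five atoms. As drawn, from left to right, this step is a 1,3-dipolar cycloaddition of a diazo compound to an alkyne.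

The saddle point and the minima on both sides were optimised at B3LYP-D3(BJ)/def2-SVP. Every other level here is a single point on those geometries. Two questions are open. How high is the saddle point above the separated molecules? What does each of the other levels do to that barrier? Unless the sentence names something else, read every energy as electronic energy at B3LYP-D3(BJ)/def2-SVP in the gas phase and every barrier as measured from the separated molecules.

Let us take the shifts one at a time. Keep the functional of the reference level and swap the basis set. With B3LYP-D3(BJ)/def2-SVP as the reference, B3LYP-D3(BJ)/6-31G(d)//B3LYP-D3(BJ)/def2-SVP gives a barrier, counted from the separated molecules, that is 1.1 kcal/mol lower, in electronic energy in the gas phase. Now stay with that basis set and take a second functional. With B3LYP-D3(BJ)/def2-SVP as the reference, M06-2X/6-31G(d)//B3LYP-D3(BJ)/def2-SVP gives a barrier, counted from the separated molecules, that is 2.3 kcal/mol higher, in electronic energy in the gas phase. A third functional comes next, on the basis set of the reference level. With B3LYP-D3(BJ)/def2-SVP as the reference, ωB97X-D/def2-SVP//B3LYP-D3(BJ)/def2-SVP gives a barrier, counted from the separated molecules, that is 3.1 kcal/mol higher, in electronic energy in the gas phase. That third functional also has a single point with another basis set. With B3LYP-D3(BJ)/def2-SVP as the reference, ωB97X-D/6-311+G(d,p)//B3LYP-D3(BJ)/def2-SVP gives a barrier, counted from the separated molecules, that is 2.9 kcal/mol higher, in electronic energy in the gas phase. The last level pairs a fourth functional with a fourth basis set. With B3LYP-D3(BJ)/def2-SVP as the reference, ωB97M-V/def2-TZVP//B3LYP-D3(BJ)/def2-SVP gives a barrier, counted from the separated molecules, that is 2.7 kcal/mol higher, in electronic energy in the gas phase.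

With the shifts in hand, we can write the barriers themselves, in the same sequence. The count opens with a barrier of 11.0 kcal/mol in electronic energy above the separated molecules at B3LYP-D3(BJ)/def2-SVP in the gas phase. With the basis set swapped, we have a barrier of 9.9 kcal/mol in electronic energy above the separated molecules at B3LYP-D3(BJ)/6-31G(d)//B3LYP-D3(BJ)/def2-SVP in the gas phase. The second functional shows a barrier of 13.3 kcal/mol in electronic energy above the separated molecules at M06-2X/6-31G(d)//B3LYP-D3(BJ)/def2-SVP in the gas phase. The third functional has a barrier of 14.1 kcal/mol in electronic energy above the separated molecules at ωB97X-D/def2-SVP//B3LYP-D3(BJ)/def2-SVP in the gas phase. Its other basis set yields a barrier of 13.9 kcal/mol in electronic energy above the separated molecules at ωB97X-D/6-311+G(d,p)//B3LYP-D3(BJ)/def2-SVP in the gas phase. The sequence closes with a barrier of 13.7 kcal/mol in electronic energy above the separated molecules at ωB97M-V/def2-TZVP//B3LYP-D3(BJ)/def2-SVP in the gas phase.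

The two ends of the path have a number of their own at each level, so we can go through the same sequence once more. What separates the two reactants from the product? The reference level opens this list with a -60.2 kcal/mol reaction energy in electronic energy between the separate, relaxed molecules of the two sides at B3LYP-D3(BJ)/def2-SVP in the gas phase. The swapped basis set shows a -62.7 kcal/mol reaction energy in electronic energy between the separate, relaxed molecules of the two sides at B3LYP-D3(BJ)/6-31G(d)//B3LYP-D3(BJ)/def2-SVP in the gas phase. For the second functional, the calculation finds a -65.3 kcal/mol reaction energy in electronic energy between the separate, relaxed molecules of the two sides at M06-2X/6-31G(d)//B3LYP-D3(BJ)/def2-SVP in the gas phase. The third functional has a -66.3 kcal/mol reaction energy in electronic energy between the separate, relaxed molecules of the two sides at ωB97X-D/def2-SVP//B3LYP-D3(BJ)/def2-SVP in the gas phase. With its other basis set comes a -63.3 kcal/mol reaction energy in electronic energy between the separate, relaxed molecules of the two sides at ωB97X-D/6-311+G(d,p)//B3LYP-D3(BJ)/def2-SVP in the gas phase. The list closes with a -63.0 kcal/mol reaction energy in electronic energy between the separate, relaxed molecules of the two sides at ωB97M-V/def2-TZVP//B3LYP-D3(BJ)/def2-SVP in the gas phase.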